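Groups first, straight off the drawing of `CC/[N:7]=[C:5](\C)[N:2](C)[C:6](=O)C(F)(F)F>>CC[N:7](/[C:5](C)=[N:2]/C)[C:6](=O)C(F)(F)F`: in the reactant N2 carries a methyl group, the amidine carbon C5 and the carbonyl carbon C6, and C6 in turn bears the trifluoromethyl group. C5 also bears a methyl group and is double-bonded to N7, and N7 carries an ethyl group. The step drawn here, read from left to right, is a 1,3-shift of an acyl group between the two nitrogens of an amidine. Reactant and product are both amidines with an acyl group on one nitrogen. C6 is the atom that changes partners, and N2 and N7 are both attached to C5. The C6-N7 bond forms and the C6-N2 bond breaks. Inside the amidine, N2-C5 rises to a double bond and C5-N7 drops to a single bond. New in the product is an amide at N7: that nitrogen now bears the ethyl group, C5 and C6, while N2 has its methyl group and the double bond to C5. The geometries come from B3LYP-D3(BJ)/def2-SVP; the barriers, electronic energies in the gas phase, count from the reactant at its lowest located minimum. +1.0 kcal/mol: by so much this step's barrier moves from B3LYP-D3(BJ)/def2-SVP, 21.1 kcal/mol, to ωB97M-V/def2-TZVP, 22.1 kcal/mol. Its class, 76 steps computed alike, has a median of +1.3 kcal/mol for that change, with eight of ten from +0.6 kcal/mol to +2.0 kcal/mol: this step lies inside that span. An estimate for a next step of the class computed alike: its barrier at B3LYP-D3(BJ)/def2-SVP and the class's median on top, 0.7 kcal/mol either way, for the barrier at ωB97M-V/def2-TZVP; eight of ten or more of the counted steps bear that out. With nothing added this step's barriers at B3LYP-D3(BJ)/def2-SVP and at ωB97M-V/def2-TZVP lie 1.0 kcal/mol apart; the class's median added gives a sum of 22.4 kcal/mol, 0.3 kcal/mol away: within the allowance. This step is itself among the 76 steps counted.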